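`C[CH:5]=[C:8]=O.Fc1ccc([CH:9]=[O:2])cc1>>C[C@@H:5]1[C:8](=O)[O:2][C@@H:9]1c1ccc(F)cc1`

`C[CH:5]=[C:8]=O.c1csc([CH:9]=[O:2])c1>>C[C@@H:5]1[C:8](=O)[O:2][C@@H:9]1c1cccs1`

One class holds both reactions shown: taken from left to right as drawn, either one is a [2+2] cycloaddition of a ketene with a carbonyl compound to a beta-lactone.

The 4-fluorophenyl member and the 2-thienyl member have the same ketene on the left-hand side, with a methyl group and a hydrogen on C5 and a terminal oxygen on C8. Its partner on that side is in each case an aldehyde, whose carbon C9 is doubly bonded to O2 and bears one hydrogen. The right-hand side of each reaction is a single molecule, a beta-lactone built on a four-membered ring. For both members, C5-C9 and C8-O2 are the new bonds that close this ring. The double bonds of the left-hand side between C5 and C8 and between C9 and O2 are gone: C5-C8 drops to a single bond, and C9-O2 drops to a single bond. The one group that is changed sits on C9, an atom whose bonds change, on both sides of the reaction. In the 4-fluorophenyl member it is a benzene ring, with the fluorine on the ring carbon opposite the one bound to C9. In the 2-thienyl member it is a thiophene ring, whose carbon bound to C9 stands next to the sulfur.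

Structures are not part of the comparison: reactants and products are those optimised at B3LYP-D3(BJ)/def2-SVP for both levels; lower means further towards the negative; at 1.0 kcal/mol or less apart, two reaction energies are too close to call; right-hand side less left-hand side, taken between the separate, relaxed molecules of the two sides: that is either member's reaction energy; what is compared throughout is the electronic reaction energy in the gas phase.

At B3LYP-D3(BJ)/def2-SVP the 4-fluorophenyl member shows a reaction energy of -29.2 kcal/mol, the 2-thienyl member one of -28.3 kcal/mol; the two differ by 0.9 kcal/mol: too close to call.

Taken at B3LYP-D3(BJ)/def2-TZVP, the reaction energy is -23.4 kcal/mol in the 4-fluorophenyl member's case and -22.1 kcal/mol in the 2-thienyl member's, so that the 4-fluorophenyl member lies 1.3 kcal/mol lower.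

On paper, the 2-thienyl member's reaction forwards and the 4-fluorophenyl member's backwards add up to an exchange, whose energy is the 2-thienyl member's reaction energy less the 4-fluorophenyl member's.

From B3LYP-D3(BJ)/def2-SVP to B3LYP-D3(BJ)/def2-TZVP, +5.8 kcal/mol is the shift of the 4-fluorophenyl member's reaction energy and +6.2 kcal/mol that of the 2-thienyl member's; that takes the difference from +0.9 kcal/mol to +1.3 kcal/mol: a change of 0.4 kcal/mol.

From 357 reactions of this class 461 pairs were formed and counted: one reaction energy shifts by 6.2 kcal/mol and a pair's difference by 0.4 kcal/mol (median sizes); in eight pairs out of ten the difference changes by 1.1 kcal/mol at most; a lower member is named at B3LYP-D3(BJ)/def2-SVP in 393 pairs; at B3LYP-D3(BJ)/def2-TZVP that member stays lower in 382, gives way in none, and the call is too close in 11; the pairs counted for the class include this pair.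

For one more pair from the class, the difference at B3LYP-D3(BJ)/def2-TZVP can be put equal to the one at B3LYP-D3(BJ)/def2-SVP, a rule that is off by 1.1 kcal/mol or less eight times out of ten; of the 393 ranked pairs the ranking survives in 382; for a single reaction energy the median shift is 6.2 kcal/mol: at least twice a difference's 0.4 kcal/mol; the counts compare one setting with the other and give no verdict on either level.

This pair: a change of 0.4 kcal/mol in the difference, within the 1.1 kcal/mol that covers eight pairs in ten; the call is too close at B3LYP-D3(BJ)/def2-SVP; at B3LYP-D3(BJ)/def2-TZVP the lower reaction energy belongs to the 4-fluorophenyl member.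

How often such an estimate holds was counted on some computed cases of the class; for further cases it may hold less often.

On the same geometries the more reliable ωB97M-V/def2-TZVP gives reaction energies of -31.0 kcal/mol for the 4-fluorophenyl member and -30.3 kcal/mol for the 2-thienyl member.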